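What exactly happens at each atom when this nitrile ylide reacts with ethyl vinyl sulfide?

Let us start with what the drawing shows at the reacting atoms: `[CH:7]#[N+:3][CH2-:6].CCS[CH:2]=[CH2:8]>>CCS[C@@H:2]1[CH2:6][N:3]=[CH:7][CH2:8]1`. The step drawn here, read from left to right, is a 1,3-dipolar cycloaddition of a nitrile ylide to an alkene.

Take the ylide, `[CH:7]#[N+:3][CH2-:6]`, as a chain of three heavy atoms. C7 stands at one end and bears one hydrogen, and a triple bond joins it to N3, which carries the formal positive charge. At the other end, C6 is a methylene carbon bonded to N3, and it carries the formal negative charge. This molecule has no substituents: hydrogens are all that its two carbons bear.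

The partner, `CCS[CH:2]=[CH2:8]`, has one carbon-carbon double bond, C8-C2. C2 bears one hydrogen and the sulfur of the ethylthio group, and C8 is a methylene end with two hydrogens. The sulfur therefore sits directly on a reacting carbon, and the ethyl group is attached to that sulfur.

Now read the changes. Two bonds form. The new bond C7-C8 joins the hydrogen-bearing end of the ylide to the methylene end of the alkene. The new bond C6-C2 joins the methylene carbon of the ylide to the carbon that bears sulfur. C8-C2 drops to a single bond.

The product, `CCS[C@H:2]1[CH2:8][CH:7]=[N:3][CH2:6]1`, has a new five-membered ring of four carbons and one nitrogen. Its nitrogen carries a double bond to C7 where the ylide had a triple bond, and C2 bears the ethylthio group and one hydrogen, with a defined configuration as drawn.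

The geometries come from B3LYP-D3(BJ)/def2-SVP; the barriers, electronic energies in the gas phase, count from the separated molecules. Between B3LYP/def2-SVP and B3LYP-D3(BJ)/def2-SVP this step's barrier moves by -6.2 kcal/mol: from 10.0 kcal/mol to 3.8 kcal/mol. Among the 102 steps of its class computed alike the median move is -7.1 kcal/mol; between -8.1 kcal/mol and -6.3 kcal/mol lie eight of ten: this step lies over the upper end of that span. In eight of ten or more of these steps the class's median, added to the barrier at B3LYP/def2-SVP, gave the barrier at B3LYP-D3(BJ)/def2-SVP to within 1.0 kcal/mol: on a next step of the class computed alike allow for that much. On this step itself 10.0 kcal/mol with the median added gives 2.9 kcal/mol, 0.9 kcal/mol from the 3.8 kcal/mol at B3LYP-D3(BJ)/def2-SVP: within that allowance.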